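What sits on the reacting atoms? The reaction as drawn is `CC[CH2:4][C:3](=O)[CH:1]=[N+:9]=[N-:6]>>CC[CH2:4][CH:1]=[C:3]=O.[N:9]#[N:6]`. As drawn, from left to right, this step is a Wolff rearrangement.

The reactant is a diazo ketone: five carbons in one unbranched chain, with no ring drawn on either side. C3 is the carbonyl carbon. It carries the oxygen by a double bond and has two carbon neighbours, C4 and C1. C4 is the methylene carbon of the propyl group on C3, and the ethyl group of the chain sits on it. C1 carries one hydrogen and stands between C3 and the diazo group. In that group N9, bonded to C1, carries the formal positive charge, and N6, at the end, carries the formal negative charge.

Which bonds break? Two: C4-C3, which holds the propyl group on the carbonyl carbon, and C1-N9, which holds the diazo group on the chain.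

Which bond forms? One: C4-C1. In the reactant, C4 and C1 are both bonded to C3 and have no bond to each other.

Which bonds change their order? C3-C1 rises to a double bond. N9-N6, drawn double in the reactant, is drawn triple in the product. The carbon-oxygen double bond on C3 is drawn the same on both sides.

What is new on the right? Two molecules stand there. One is the ketene `CC[CH2:4][CH:1]=[C:3]=O`, in which C3 bears two double bonds, one to the oxygen and one to C1, and C1 bears its hydrogen and the propyl group. The other is dinitrogen, `N#N`, which carries no formal charge.

Both barriers count from the reactant at its lowest located minimum, at B3LYP-D3(BJ)/def2-SVP, with geometries and harmonic frequencies of that level, as an ideal gas at 298.15 K and 1 atm; in this class one molecule passes through the saddle point. Added here are the changes in zero-point energy and thermal enthalpy and the entropy term, which is minus the temperature times the change in entropy. This reaction's barrier: 44.1 kcal/mol in electronic energy, 39.6 kcal/mol in free energy; the correction is -4.5 kcal/mol. By itself the entropy term is -1.7 kcal/mol: on one molecule's way to the saddle point, translation and nearly all rotation stay as they were. Four in five of 104 counted reactions of the class show a correction from -5.6 kcal/mol to -3.6 kcal/mol, median -4.9 kcal/mol; here it lies inside that range. What to try on a further reaction of the class: take off 4.9 kcal/mol, allow a margin of 1.3 kcal/mol; at least four cases in five stayed inside that. For this reaction the median correction gives 39.2 kcal/mol, the computed barrier 39.6 kcal/mol: a gap of 0.4 kcal/mol, inside the margin.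

How often such an estimate holds was counted on some computed cases of the class; for further cases it may hold less often.

With the geometries unchanged, a better level, ωB97M-V/def2-TZVP, gives this step an electronic barrier of 33.8 kcal/mol.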